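A: Here are the structures as drawn: `[C@H]1([C@H:4]([C@](C)(C(O1)=O)O)C)c1ccc(O)c(OC)c1.c1cccc2C(=O)[N:7](C(=O)c21)[O:1]>>Oc1c(OC)cc(cc1)[C@@H]1[C:4](C)[C@@](O)(C(O1)=O)C.c1cc2c(cc1)C([N:7]([OH:1])C2=O)=O`. The substrate is a five-membered lactone, and its aryl ring carries a methoxy group and a phenol hydroxyl. C4 is a ring carbon with a methyl group and H4. In the phthalimide oxyl, O1 sits on N7.

B: Which bonds change?

A: C4-H4 breaks and H4-O1 forms.

B: What kind of step is that?

A: This is a hydrogen atom transfer to the phthalimide N-oxyl radical.

B: What did a forecaster make of the structures?

A: The forecaster was shown the structures, the bonds that change, the method and what was asked, and no number. The forecaster reasoned that the radical at C4 would have no direct stabilisation from a neighbouring group. It expected tertiary substitution to be the main support. The forecaster thought the new oxygen-hydrogen bond would be fairly weak for such a bond. It concluded that the step should be uphill.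

B: And the height of the barrier?

A: The forecaster reasoned that an uphill transfer to an electrophilic radical should carry a clear electronic barrier. It expected the zero-point loss of the stretching mode to lower this a little. It also expected the ring substituents to hinder approach to C4 and to add slightly to the free energy.

B: What geometry did that suggest?

A: The forecaster reasoned that an uphill step should have a somewhat late transition state. It expected H4 to lie closer to O1 than to C4.

B: Now the calculation.

A: As to the energies, gas-phase free energy (1 atm, 298 K, Grimme's treatment of low modes) is meant, measured from the complex of both partners. The coordinates and energies were computed with the neural network potential OrbMol v2. The potential imitates ωB97M-V with def2-TZVPD. Every electronic energy holds a correction from a small network trained on related steps at the potential's target DFT level.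

B: How high is the climb?

A: This step has a 21.3 kcal/mol barrier. The blind guess of 19.0 kcal/mol for the barrier lies 2.3 kcal/mol under the calculated value. The start is one located arrangement of the partners, in one conformer, which need not be the lowest.

B: And the balance of the step?

A: The calculation arrives at a reaction energy of 12.7 kcal/mol between the two end minima, where the products stay together as one complex.

B: N7-O1 is drawn alike on both sides. What are its lengths?

A: The optimised structures have an N7-O1 length of 1.25 Å at the reactant end of the path, N7-O1 at 1.33 Å in the transition structure and N7-O1 at 1.36 Å at the path's end.

B: Take the bond that breaks.

A: Here the computation returns C4-H4 at 1.09 Å in the path's first minimum and C4-H4 at 1.36 Å in the transition structure. The guess of 1.33 Å for C4-H4 is 0.03 Å shorter than the calculated value.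

B: And the bond that forms?

A: Its computed values are H4-O1 at 0.98 Å at the end of the path and H4-O1 at 1.19 Å in the transition structure. The guess of 1.21 Å for H4-O1 is 0.02 Å longer than the calculated value. Thermal terms stem from the potential without the correction.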